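`C/[C:6](=[N:5]/[CH:9]=O)[CH2:3]N`

Before any energy is quoted, what has to happen to the bonds? C3-H3 breaks and C9-H9 breaks, and H9-H3 forms; the two hydrogen atoms leave as `[H][H]`. The reactant is `C/[C:6](=[N:5]/[CH:9]=O)[CH2:3]N`. H9 stands on the formyl carbon C9, which is bound to N5; H3 stands on C3, the carbon that carries the amino group and is bound to C6. In the drawn structures C3-C6 rises to a double bond, C6-N5 drops to a single bond, and C9-N5 rises to a double bond, which leaves `C/[C:6]([N:5]=[C:9]=O)=[CH:3]/N` beside the hydrogen molecule.

How do two hydrogen atoms on different carbons meet? Count the chain: H3, C3, C6, N5, C9, H9. At the saddle point these reacting atoms form a ring of six.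

So the step is clear from the structures; its cost is not. What must be fixed before a barrier means anything? The convention comes ahead of every number: barriers are counted from the minimum at the reactant end of the path; unless something else is named they are given in electronic energy, in the gas phase, at B3LYP-D3(BJ)/def2-SVP. The saddle point and the minima on both sides were optimised there, and every other level is a single point on those geometries.

How high is the climb at the geometry's own level? The calculation gives a barrier of 46.5 kcal/mol in electronic energy above the minimum at the reactant end of the path at B3LYP-D3(BJ)/def2-SVP in the gas phase. Where does the path end? It gives a reaction energy of 11.2 kcal/mol in electronic energy between the minima at the two ends of the path at B3LYP-D3(BJ)/def2-SVP in the gas phase.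

What does the dispersion term contribute to that barrier? With the term removed, the calculation gives a barrier of 48.0 kcal/mol in electronic energy above the minimum at the reactant end of the path at B3LYP/def2-SVP//B3LYP-D3(BJ)/def2-SVP in the gas phase; at B3LYP-D3(BJ)/def2-SVP, in electronic energy, the D3(BJ) dispersion term lowers the barrier, counted from the minimum at the reactant end of the path, by 1.5 kcal/mol. For the two ends it then gives a reaction energy of 10.4 kcal/mol in electronic energy between the minima at the two ends of the path at B3LYP/def2-SVP//B3LYP-D3(BJ)/def2-SVP in the gas phase.

How does the number move with another functional and another basis set? The next calculation gives a barrier of 54.1 kcal/mol in electronic energy above the minimum at the reactant end of the path at M06-2X/def2-TZVP//B3LYP-D3(BJ)/def2-SVP in the gas phase. As for the shift, going from B3LYP-D3(BJ)/def2-SVP to M06-2X/def2-TZVP//B3LYP-D3(BJ)/def2-SVP, in electronic energy in the gas phase, raises the barrier, counted from the minimum at the reactant end of the path, by 7.6 kcal/mol. Between the ends it gives a reaction energy of 12.0 kcal/mol in electronic energy between the minima at the two ends of the path at M06-2X/def2-TZVP//B3LYP-D3(BJ)/def2-SVP in the gas phase.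

And with the remaining functional? Here the calculation gives a barrier of 54.4 kcal/mol in electronic energy above the minimum at the reactant end of the path at ωB97M-V/def2-TZVP//B3LYP-D3(BJ)/def2-SVP in the gas phase, along with a reaction energy of 15.5 kcal/mol in electronic energy between the minima at the two ends of the path at ωB97M-V/def2-TZVP//B3LYP-D3(BJ)/def2-SVP in the gas phase. Against the geometry's own level, going from B3LYP-D3(BJ)/def2-SVP to ωB97M-V/def2-TZVP//B3LYP-D3(BJ)/def2-SVP, in electronic energy in the gas phase, raises the barrier, counted from the minimum at the reactant end of the path, by 7.9 kcal/mol.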